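Bonds to make and break, read off `C/[C:3]([CH:4]=O)=[C:9](/C)N>>C[C:3](=[C:4]=O)[CH:9](C)N`: C9-H4 is the one to make, C4-H4 the one to break. The steps of one class all share one pattern of changing bonds between the same elements; in this step a carbon-hydrogen bond forms, a carbon-hydrogen bond breaks, a carbon-carbon single bond becomes a double bond and a carbon-carbon double bond becomes a single bond; the members are steps that start from one molecule, taken from a public data set and computed anew. Membership goes by the changing bonds and by which of them share an atom, not by what else the molecule bears; the largest member has 8 non-hydrogen atoms.

The reactant is an open chain of seven non-hydrogen atoms: an aldehyde whose carbonyl carbon C4 is attached to an alkene carbon. C4 carries the carbonyl oxygen, H4 and its bond to C3. C3 bears a methyl group and is joined by its double bond to C9. C9 bears another methyl group and an amino group, and no hydrogen as drawn. H4 stands on C4, which has no bond to C9: C3 lies between them. At the saddle point the reacting atoms C3, C4, H4 and C9 form a ring of four atoms. C9-C3 drops to a single bond, and C3-C4 rises to a double bond. The product is a ketene: C4 now bears just the oxygen and C3, each by a double bond, and C9 has become a saturated carbon carrying the former H4, its methyl group, its amino group and C3.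

Gas phase, electronic energies, barriers from the minimum at the reactant end of the path; the geometries come from B3LYP-D3(BJ)/def2-SVP. From M06-2X/def2-TZVP to ωB97M-V/def2-TZVP this step's barrier goes from 63.1 kcal/mol to 61.4 kcal/mol: by -1.7 kcal/mol. In its class, 194 steps computed alike, the same change comes to -1.3 kcal/mol in the median and to between -1.9 kcal/mol and -0.7 kcal/mol in eight of ten: this step lies inside that span. The barrier at ωB97M-V/def2-TZVP of a next step computed alike is estimated by its barrier at M06-2X/def2-TZVP with the class's median added, give or take 0.6 kcal/mol: of the steps counted, eight of ten or more bear that out. This step's own barriers, 63.1 kcal/mol at M06-2X/def2-TZVP and 61.4 kcal/mol at ωB97M-V/def2-TZVP, differ by 1.7 kcal/mol; the sum with the median, 61.8 kcal/mol, is 0.4 kcal/mol off, within the allowance. This step belongs to the 194 steps counted.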